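Notes to self on `[CH:7]#[N+:1][O-:2].C[C:5](C)=[CH:3]Cl>>C[C:5]1(C)[O:2][N:1]=[CH:7][C@H:3]1Cl`. Reading the drawn structures: C7 carries one hydrogen and sits at the carbon end of the three-atom unit C7, N1, O2, with the formal positive charge on N1 and the negative one on O2. In the alkene, C5 bears two methyl groups, and C3 bears chlorine and one hydrogen. C7-C3 forms and O2-C5 forms, so a ring of five atoms closes, C7-N1 drops from a triple to a double bond, and C3-C5 drops to a single bond.

The forecaster reasoned that bond making and the loss of the pi bonds run alongside each other, and it reasoned that this should keep the climb low. It thought that the three substituents on the alkene would slow the approach. It expected an extra cost where the dimethyl carbon becomes quaternary. For the reaction energy, the forecaster argued that two new sigma bonds replace weaker pi bonds, so the step should release much energy. It expected the loss of a well-substituted alkene to take a little of that back.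

Convention before any number: unless something else is named, an energy here is an electronic energy at ωB97M-V/def2-TZVP on geometries from B3LYP-D3(BJ)/def2-SVP in the gas phase, and a barrier is counted from the separated molecules. For the saddle point the calculation finds a barrier in electronic energy above the separated molecules at ωB97M-V/def2-TZVP//B3LYP-D3(BJ)/def2-SVP in the gas phase that comes to 16.6 kcal/mol. On the height of the climb, the blind forecast of 13.5 kcal/mol for the barrier in electronic energy above the separated molecules at ωB97M-V/def2-TZVP//B3LYP-D3(BJ)/def2-SVP in the gas phase lies 3.1 kcal/mol under the calculated value. The product side comes with a -49.4 kcal/mol reaction energy in electronic energy between the separate, relaxed molecules of the two sides at ωB97M-V/def2-TZVP//B3LYP-D3(BJ)/def2-SVP in the gas phase. The blind forecast of -40.0 kcal/mol for the reaction energy in electronic energy between the separate, relaxed molecules of the two sides at ωB97M-V/def2-TZVP//B3LYP-D3(BJ)/def2-SVP in the gas phase lies 9.4 kcal/mol over the calculated value.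

Now the kinds of energy, one after another. With vibrations at their ground level, going from electronic energy to electronic energy with zero-point energy at B3LYP-D3(BJ)/def2-SVP in the gas phase raises the barrier, counted from the separated molecules, by 1.2 kcal/mol. Next step along, going from electronic energy to enthalpy at B3LYP-D3(BJ)/def2-SVP in the gas phase moves the barrier, counted from the separated molecules, by 0.2 kcal/mol, which counts as about the same. Then comes the thermal and entropic part: going from electronic energy to free energy (harmonic, 1 atm) at B3LYP-D3(BJ)/def2-SVP in the gas phase raises the barrier, counted from the separated molecules, by 12.2 kcal/mol. For dissolved species the standard state is an agreed reference concentration at which every species is counted, in place of the reference pressure used for a gas. With that state and the low modes treated separately, I get a barrier in free energy (low modes after Grimme, 1 M) above the separated molecules at ωB97M-V/def2-TZVP//B3LYP-D3(BJ)/def2-SVP in the gas phase that comes to 27.1 kcal/mol.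

Last, the other starting point of the count. Starting at the complex, the same saddle point has a barrier in electronic energy above the complex of the two partners at ωB97M-V/def2-TZVP//B3LYP-D3(BJ)/def2-SVP in the gas phase that comes to 21.1 kcal/mol.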